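`Fc1c(F)c(F)c([N:3]=[N+:8]=[N-:6])c(F)c1F.C1CC1[C:7]#[CH:4]`

We have two bonds to make on this board, N3-C7 and N6-C4, and the drawing asks us to break none outright. Here is the reaction as drawn: `Fc1c(F)c(F)c([N:3]=[N+:8]=[N-:6])c(F)c1F.C1CC1[C:7]#[CH:4]>>Fc1c(F)c(F)c(-[n:3]2[n:8][n:6][cH:4][c:7]2C2CC2)c(F)c1F`. Let us read it slowly. The first reactant, `[N-:6]=[N+:8]=[N:3]c1c(F)c(F)c(F)c(F)c1F`, is a benzene ring with five fluorine atoms and one azide chain. Each fluorine sits on its own ring carbon, and the sixth ring carbon carries N3. The chain runs from N3 through N8 to N6. The second reactant, `[CH:4]#[C:7]C1CC1`, has a carbon-carbon triple bond, C7-C4. C4 is the end carbon and bears a hydrogen; C7 bears the cyclopropyl ring. That substituent is a three-membered carbon ring.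

Now the connections. N3 goes to C7, and N6 goes to C4, so the cyclopropyl ring ends up on the carbon next to N3. N8 stays between N3 and N6 and gains no new neighbour. The product, `Fc1c(F)c(F)c(-[n:3]2[n:8][n:6][cH:4][c:7]2C2CC2)c(F)c1F`, has a five-membered ring of three nitrogen atoms and two carbon atoms. C7-C4 and N8-N6 both stand in that ring, and C4 keeps its hydrogen. The cyclopropyl ring and the five fluorine atoms appear unchanged on the right-hand side.

The step drawn here, read from left to right, is a 1,3-dipolar cycloaddition of an azide to an alkyne.

We keep the drawing in view and take the path from the reactant end. Two conventions go on the board. What follows is electronic energy at B3LYP-D3(BJ)/def2-SVP in the gas phase, with each barrier counted from the complex of the two partners, wherever nothing else is named. The charges are IAO charges and the bond orders are of Wiberg's kind, in the IAO basis.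

How high is the climb from the complex of the two partners? The calculation gives a barrier of 20.2 kcal/mol in electronic energy above the complex of the two partners at B3LYP-D3(BJ)/def2-SVP in the gas phase. Beside it we write a barrier of 24.1 kcal/mol in electronic energy above the complex of the two partners at ωB97M-V/def2-TZVP//B3LYP-D3(BJ)/def2-SVP in the gas phase.

Where does the transition state lie? 28% of the stretch of the path in which the bonds change lies before the transition state. Let us look at the atom pairs N3 and C7, N6 and C4: the point at 28% of the stretch of the path in which the bonds change has an electronic energy at B3LYP-D3(BJ)/def2-SVP in the gas phase of 20.2 kcal/mol above the complex of the two partners, with 2.30 Å for N3-C7 (bond order 0.22), 2.08 Å for N6-C4 (0.35).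

How far have the two forming bonds come at the transition state? The two forming bonds have made 22% of their change in bond order at the transition state, on average: by that measure (under 40% early, over 60% late) it is early; where it lies on the way, in per cent of the stretch, is another measure. The path runs in one stage.

Our eyes go back to N3-C7 and N6-C4: the point at 98% of the stretch of the path in which the bonds change has an electronic energy at B3LYP-D3(BJ)/def2-SVP in the gas phase of 44.8 kcal/mol below the complex of the two partners, with 1.48 Å for N3-C7 (bond order 1.11), 1.38 Å for N6-C4 (1.27). At 98% of that stretch the path is not yet at its end: the energy there lies 16.1 kcal/mol above the minimum at the product end of the path. The step comes with a reaction energy of -60.9 kcal/mol in electronic energy between the minima at the two ends of the path at B3LYP-D3(BJ)/def2-SVP in the gas phase.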